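Where does the saddle point of this step lie between reactant and product, and how high is it? Start with the structures at the board: `CCC[C:3](CCC)=[O+:8][O-:4].[NH3:2]>>CCC[C:3](CCC)([O:8][OH:4])[NH2:2]`. The step drawn here, read from left to right, is an addition of an N-H bond across a carbonyl oxide. Partner A is `CCC[C:3](CCC)=[O+:8][O-:4]`, which bears C3, O4 and O8, and partner B is `[NH3:2]`, which bears H2 and N2.

Look at partner A. C3 carries two propyl chains and a double bond to O8; O8 has the formal positive charge and is joined to O4, which ends the chain and has the formal negative charge. Now partner B: N2 carries three hydrogens, and H2 is the one that moves. What must change? Two bonds form, C3-N2 and O4-H2, and one breaks, N2-H2. C3-O8 drops to a single bond. On the right, C3 carries N2, O8 and both propyl chains, O4 carries the former H2, and the formal charges have gone. Notice where the new bonds land: C3 and O4 are the two ends of the three-atom unit, and nitrogen goes to one end while its hydrogen goes to the other.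

You need one convention for what comes next: the charges are IAO charges and the bond orders are of Wiberg's kind, in the IAO basis, at B3LYP-D3(BJ)/def2-SVP.

What does the geometry look like at the top of the path? The optimised saddle point has lengths of 2.02 Å for C3-N2 and 1.75 Å for O4-H2 and 1.06 Å for N2-H2 at the transition state. How far has each bond come? C3-N2 has made 38% of its change in bond order, and O4-H2 has made 13% of its change in bond order. For the bond that breaks, N2-H2 has made 14% of its change in bond order. And how do the two bonds to H2 behave? Along the path O4-H2 and N2-H2 change together. Does the path pass through any intermediate stage? Along the path the bonds change in one stage. Where does that put the top of the path? The saddle point is early.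

Which partner gives up electrons? In the calculation, partner B has given up 0.21 e of charge at the transition state, and partner A has taken up 0.21 e of charge at the transition state. What about the frontier orbitals? The gap from the HOMO of partner B to the LUMO of partner A at B3LYP-D3(BJ)/def2-SVP, 5.2 eV, is smaller than the gap from the HOMO of partner A to the LUMO of partner B at B3LYP-D3(BJ)/def2-SVP, 7.4 eV.

Now we turn to energies: unless the sentence names something else, read every energy as electronic energy at ωB97M-V/def2-TZVP on geometries from B3LYP-D3(BJ)/def2-SVP in the gas phase and every barrier as measured from the separated molecules. What does it cost to bend each partner into shape? The electronic distortion energy of partner A at B3LYP-D3(BJ)/def2-SVP in the gas phase, 16.5 kcal/mol, is larger than that of partner B, 2.2 kcal/mol. Once bent, the two partners meet with an electronic interaction energy of -23.6 kcal/mol between the two distorted partners at the transition state at B3LYP-D3(BJ)/def2-SVP in the gas phase.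

How high is the barrier, then? The calculation gives a -1.3 kcal/mol barrier in electronic energy above the separated molecules at ωB97M-V/def2-TZVP//B3LYP-D3(BJ)/def2-SVP in the gas phase. Beside it stands a 6.1 kcal/mol barrier in electronic energy above the complex of the two partners at ωB97M-V/def2-TZVP//B3LYP-D3(BJ)/def2-SVP in the gas phase. Counted from the separated molecules this barrier is negative: the two first bind to a complex 7.4 kcal/mol below them, and the saddle point still lies below where they started.

And where does the step end? You arrive at a reaction energy that comes to -40.3 kcal/mol in electronic energy between the separate, relaxed molecules of the two sides at ωB97M-V/def2-TZVP//B3LYP-D3(BJ)/def2-SVP in the gas phase.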